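`[CH:1]1=[CH:3][O:7][CH2:2]1`

The bonds to look for are O7-C2, O7-C3, C1-C2 and C3-C1, and all four stand in this drawing: `[CH:1]1=[CH:3][O:7][CH2:2]1>>[CH:1]([CH:3]=[O:7])=[CH2:2]`. The step drawn here, read from left to right, is a four-electron ring opening of a 2H-oxete. The left side, `[CH:1]1=[CH:3][O:7][CH2:2]1`, is a four-membered ring of three carbons and one oxygen. The right side, `[CH2:2]=[CH:1][CH:3]=[O:7]`, is acrolein, an open chain of three carbons that ends in an aldehyde at one end and a vinyl methylene at the other. O7-C2 breaks, and with it the ring is gone. No pair of atoms that was unbonded on the left is joined on the right. What is new on the product side are two double bonds: O7-C3 rises to a double bond, and C1-C2 rises to a double bond. The double bond of the ring is lost, as C3-C1 drops to a single bond. O7 ends as the aldehyde oxygen, bonded to C3 alone. The reacting atoms carry hydrogen and nothing else: two on C2, one each on C1 and C3, none on O7. The two reaction energies told here are taken between the reactant and the product, each at its lowest located minimum, as the product side's energy less the reactant side's; the class is one in which one molecule becomes another; energies, geometries and harmonic frequencies alike come from B3LYP-D3(BJ)/def2-SVP, gas phase. For this step the calculation gives a reaction energy of -30.0 kcal/mol in electronic energy and of -30.8 kcal/mol with zero-point energy: its correction is -0.8 kcal/mol. Zero-point energy is what vibrations hold even at absolute zero; the number of molecules stays the same, so no free motion is traded for vibration: the correction comes from vibrations that have grown stiffer or softer. For the 14,077 computed steps of whatever class in which one molecule becomes another, the largest with 26 non-hydrogen atoms, the median of the corrections is 0.0 kcal/mol and four in five fall between -0.9 kcal/mol and +1.8 kcal/mol; so a step of no known class is estimated by its electronic reaction energy unchanged, with 1.8 kcal/mol as the margin. Counting this class alone, 319 steps give a median correction of -0.5 kcal/mol, four in five between -0.9 kcal/mol and -0.2 kcal/mol; this step lies inside that range. The finer rule puts the reaction energy with zero-point energy of a further step of the class at its electronic reaction energy less 0.5 kcal/mol, margin 0.4 kcal/mol, as far as that range reaches from the median; it is the correction's spread that the margin measures: how accurate the reaction energy is at this level is another matter. Worked on this step, the rule by the count of molecules keeps -30.0 kcal/mol; computed: -30.8 kcal/mol; 0.8 kcal/mol apart, inside the count's margin of 1.8 kcal/mol. With the class's median instead, -30.0 kcal/mol less 0.5 kcal/mol makes -30.5 kcal/mol, 0.3 kcal/mol away from the computed -30.8 kcal/mol, inside the class's margin of 0.4 kcal/mol; on this step the class's rule is the closer of the two.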